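The forecaster could see the two reactants, `[C-:4]#[O+:6]` and `C/N=[C:5](/N)[N:3](C)O`, the product `C/N=[C:5](/N)[C:4](=[O:6])[N:3](C)O`, and the list of bonds that change. It could see no energy, no length and no geometry of the saddle point.

Read off the drawings, the job is plain enough. In the reactant N3, which carries a methyl group and a hydroxyl group, is bonded to C5, the carbon that also holds the amino group and the methylimino group. In the product C4 stands between them and keeps O6 as a carbonyl oxygen. So N3-C5 breaks, while C4-C5 forms and N3-C4 forms. The three reacting atoms N3, C4 and C5 make a ring of three at the transition state.

The forecaster reasoned that the lone pair on C4 would attack C5 while N3 shifted from C5 to C4. It expected N3-C5 to be costly to break, because the forecaster thought the nitrogen lone pair was shared with the imine unit. The forecaster argued that carbon monoxide should be a poor partner for entering a single bond when no metal helps, since its triple bond would have to give way to a double bond. It also reasoned that the migrating nitrogen would have to sit where it is held only weakly by both carbons. The forecaster judged that the hydroxyl group on N3 would do nothing for the migration. From all this the forecaster expected a costly climb. The forecaster concluded that such a climb and a tight ring of three should go with a late transition state, that N3-C5 should be strongly stretched there, and that N3-C4 should already be drawing in.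

Now the geometry from the calculation. The saddle point shows C4-C5 at 2.06 Å and N3-C4 at 1.54 Å and N3-C5 at 1.93 Å at the transition state. To put the bonds on one scale a convention is needed: charges are IAO charges and bond orders are Wiberg bond orders in the IAO basis, at B3LYP-D3(BJ)/def2-SVP on the data set's geometries. For the bond that breaks, the calculation gives a bond order of 0.42 for N3-C5 at the transition state, and for the two new bonds the bond order of C4-C5 at the transition state, 0.31, is smaller than that of N3-C4, 0.89. On how far each has come: C4-C5 has made 34% of its change in bond order at the transition state, N3-C4 has made 71% of its change in bond order, and N3-C5 has made 60% of its change in bond order. Over the whole ring, the three forming and breaking bonds have made 55% of their change in bond order on average.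

Next the question of height, and a word on bookkeeping: unless something else is named, an energy here is an electronic energy at B3LYP-D3/TZVP in the gas phase, and a barrier is counted from the separate reactants, each as the data set optimised it on its own. The energies are the RGD1 data set's own, at B3LYP-D3/TZVP; the set assigned the saddle point to this reaction with a trained classifier and reports no path followed from it at a DFT level; bond orders and charges are ours, at B3LYP-D3(BJ)/def2-SVP on the data set's geometries. For the insertion the calculation gives a barrier of 56.0 kcal/mol in electronic energy at B3LYP-D3/TZVP in the gas phase (above the separate reactants, each as the data set optimised it on its own). For the balance between the two sides it gives a reaction energy of -17.4 kcal/mol in electronic energy at B3LYP-D3/TZVP in the gas phase (between the molecules of the two sides, each as the data set optimised it on its own). For the way back it gives a reverse barrier of 73.4 kcal/mol in electronic energy at B3LYP-D3/TZVP in the gas phase (above the product as the data set optimised it on its own).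

That leaves the four guesses, taken one by one. On the height: the blind forecast of 58.0 kcal/mol for the barrier in electronic energy at B3LYP-D3/TZVP in the gas phase (above the separate reactants, each as the data set optimised it on its own) came out 2.0 kcal/mol too high, which counts as a hit. On the bond that breaks: the blind forecast of 2.00 Å for N3-C5 at the transition state came out 0.07 Å too long, which counts as a hit. On the new bond to nitrogen: the forecast of 1.80 Å for N3-C4 came out 0.26 Å too long. On where the saddle point lies between the two sides: the blind forecast that the transition state would be late does not hold: the saddle point is central.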